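Let us start with what is on the board. One partner is `C[N-:3][N+:9]#[C:4]C(F)(F)F`: N3 carries a methyl group, C4 carries the trifluoromethyl group, and N9 stands between them, bonded to both. The other partner is `C[C:5](CO)=[CH2:8]`: C5 bears a methyl group and a hydroxymethyl group, while C8 is a bare methylene end, doubly bonded to C5. Each molecule offers two ends, so the ends can meet in two ways. Which end of the alkene goes to which end of the other molecule?

On one path C4 joins C5 and N3 joins C8, as in `C[N-:3][N+:9]#[C:4]C(F)(F)F.C[C:5](CO)=[CH2:8]>>C[N:3]1[N:9]=[C:4](C(F)(F)F)[C@@:5](C)(CO)[CH2:8]1`, and the product is `C[N:3]1[CH2:8][C@:5](C)(CO)[C:4](C(F)(F)F)=[N:9]1`. We call this the substituted carbon at carbon path, with C4-C5 and N3-C8 as its new bonds. On the other path C4 joins C8 and N3 joins C5, as in `C[N-:3][N+:9]#[C:4]C(F)(F)F.C[C:5](CO)=[CH2:8]>>C[N:3]1[N:9]=[C:4](C(F)(F)F)[CH2:8][C@:5]1(C)CO`, and the product is `C[N:3]1[N:9]=[C:4](C(F)(F)F)[CH2:8][C@:5]1(C)CO`. That is the substituted carbon at nitrogen path, with C4-C8 and N3-C5 as its new bonds. On both paths C5-C8 drops to a single bond, C4-N9 drops from a triple to a double bond, and N9 gains no new partner. Each product holds a ring of five atoms: N3, N9, C4, C5 and C8. The two products differ in what stands next to C4: C5 with its two groups in one, C8 in the other.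

From the structures alone, the forecaster reasoned that the trifluoromethyl group would make the three-atom partner electrophilic and would concentrate its accepting orbital on C4. The forecaster expected that the donating orbital of the alkene would sit mainly on C8. It reasoned that the best overlap would pair C4 with C8, and that this would force N3 onto C5. The forecaster argued that joining C4 to C5 would push the methyl and hydroxymethyl groups into the fluorines. It reasoned that C5 would meet only a small methyl group at N3 on the other path. The forecaster expected that the substituted carbon at nitrogen path would have the lower barrier, and it guessed how wide the gap would be.

The level is ωB97M-V/def2-TZVP//B3LYP-D3(BJ)/def2-SVP in the gas phase and the energies are given in electronic energy, unless something else is named; a barrier is counted from the separated molecules. The blind forecast that the substituted carbon at nitrogen path would have the lower barrier holds: the barrier in electronic energy above the separated molecules at ωB97M-V/def2-TZVP//B3LYP-D3(BJ)/def2-SVP in the gas phase on the substituted carbon at carbon path, 8.4 kcal/mol, is higher than that on the substituted carbon at nitrogen path, 6.7 kcal/mol. On the size of the gap, the blind forecast of 4.0 kcal/mol for the gap by which the substituted carbon at nitrogen path would lie below the other, both barriers taken in electronic energy above the separated molecules at ωB97M-V/def2-TZVP//B3LYP-D3(BJ)/def2-SVP in the gas phase, came out 2.3 kcal/mol too large. Setting the two paths side by side, the barrier in electronic energy above the separated molecules at ωB97M-V/def2-TZVP//B3LYP-D3(BJ)/def2-SVP in the gas phase of the substituted carbon at nitrogen path lies 1.7 kcal/mol below that of the substituted carbon at carbon path, and the substituted carbon at nitrogen path is favoured over the substituted carbon at carbon path, of the paths computed.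

What do the two saddle points look like? In each case the reacting atoms form a ring of five atoms. Take the pair of new bonds on one path: the optimised structure has lengths of 2.39 Å for C4-C5 and 2.43 Å for N3-C8 at the transition state of the substituted carbon at carbon path. For the pair on the other path, the calculation has lengths of 2.33 Å for C4-C8 and 2.54 Å for N3-C5 at the transition state of the substituted carbon at nitrogen path.

How far have these bonds come? We need a measure for that. By bond order is meant the Wiberg bond order in the IAO basis, at B3LYP-D3(BJ)/def2-SVP. Looking at both paths at once, the mean share of their change in bond order that the two forming bonds have made at the transition state of the substituted carbon at carbon path, 22%, and that at the transition state of the substituted carbon at nitrogen path, 20%, are about the same. In terms of position along the path, the transition state is early in both paths. How evenly do the two forming bonds move on each path? Here the synchronicity at the transition state of the substituted carbon at carbon path, 0.96, is larger than that at the transition state of the substituted carbon at nitrogen path, 0.83.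

Now the products at the end of each path. The reaction energy in electronic energy between the separate, relaxed molecules of the two sides at ωB97M-V/def2-TZVP//B3LYP-D3(BJ)/def2-SVP in the gas phase on the substituted carbon at carbon path, -75.3 kcal/mol, and that on the substituted carbon at nitrogen path, -74.8 kcal/mol, are about the same. Last we turn to the level that supplied the geometries: the barrier in electronic energy above the separated molecules at B3LYP-D3(BJ)/def2-SVP in the gas phase on the substituted carbon at carbon path, 1.5 kcal/mol, and that on the substituted carbon at nitrogen path, 1.0 kcal/mol, are about the same.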